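On both sides of the step the skeleton stays the same: every bond remains in place, and one drawing serves for start and end alike. The molecule is `Clc1ccc(cc1-c1cc[c:2]([o:3]1)[C:5]([NH:1][c:8]1[c:7](C)ccc(c1)C)=[O:4])Cl`. A furan ring joins two aryl-bearing arms. Its far carbon carries a dichlorophenyl group, and its C2 holds the carbonyl carbon C5, with the ring oxygen O3 bonded to C2. C5 carries O4 and is bonded to N1, which carries H1 and the dimethylphenyl carbon C8. The neighbouring ring carbon C7 bears one of the methyl groups, beside the nitrogen substituent.

The motion is a rotation around the bond from carbon to nitrogen of an N-aryl amide. Around the moving bond, O4 and C2 stand on the carbon end, H1 and C8 on the nitrogen end. The origin of both energies and geometries is the neural network potential OrbMol v2.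

The drawing leaves several matters open. Which neighbour of N1 lies on the side of O4 at each end of the step? How do the two torsion angles run? What happens to the moving bond and to the geometry at N1 on the way over? What becomes of the contact between H1 and the furan oxygen? Does the dimethylphenyl ring hold still on its own bond? And what does the crossing cost?

The side of O4 is held by C8 at the outset and by H1 at the finish. At the top the torsion angle O4-C5-N1-H1 comes to 75°; it is about -170° at the outset and about 5° at the finish. The torsion angle O4-C5-N1-C8 moves from about -5° at the outset to -61° at the top and to about -150° at the finish. At the top C8 and H1 straddle the carbonyl plane and lean toward O4. C5-N1 runs from 1.36 Å at the outset to 1.43 Å at the top and to 1.37 Å at the finish. At the outset the total of the bond angles around N1 is 358°, at the top about 345°, at the finish 356°. At the outset C5-C2 is 1.48 Å, at the top 1.46 Å, at the finish 1.48 Å. The contact H1···O3 moves from 2.2 Å at the outset to 3.3 Å at the top and to 3.8 Å at the finish. A turn about C8-N1 comes with the motion. The tilt about C8-N1, counted from flat, goes from about 65° at the outset to about 30° at the top and to about 35° at the finish.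

The potential was fitted to ωB97M-V in def2-TZVPD. The energies belong to these same three points. Energies are gas-phase electronic energy, counted from the first minimum. The forward step demands a 15.8 kcal/mol barrier. A single starting conformer lies behind the barrier. The second minimum sits 1.9 kcal/mol above the first. The finish in turn faces a return barrier of 13.9 kcal/mol. One limit belongs beside these values. Only one of the two ways over the top was followed.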